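At the reactant end of the path, before any bond has started to change, all the atoms still sit in one molecule, `O=c1onc(-c2ccccc2OC(F)(F)F)o1`, and the whole change reads `O=[c:3]1[o:6][n:5][c:9](-[c:1]2ccccc2OC(F)(F)F)[o:8]1>>O=[C:3]=[O:6].FC(F)(F)Oc1cccc[c:1]1[N:5]=[C:9]=[O:8]`. The step drawn here, read from left to right, is a loss of carbon dioxide from a dioxazolone to an isocyanate (the Lossen type).

Take stock of the starting material atom by atom, as a check of a compound before it goes into a reaction. The heterocycle is a five-membered ring. C3 is the carbonyl carbon: it carries an oxygen outside the ring and is bonded to both ring oxygens, O6 and O8. O6 is bonded on to N5, N5 is joined to C9 by a double bond, and C9 closes the ring through O8. N5, O6 and O8 carry no substituent. C9 is the ring atom with the substituent that matters here, a benzene ring attached through C1. The benzene carbon right beside C1 carries a trifluoromethoxy group, bonded through its oxygen, and the four remaining benzene carbons carry hydrogen.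

Now look at the right-hand side, which holds two molecules. Carbon dioxide is made up of C3, O6 and the carbonyl oxygen that C3 carried from the start. The isocyanate keeps the benzene ring with its trifluoromethoxy group untouched, and that group now stands beside the carbon that bears nitrogen. In this molecule C1 is bonded to N5, N5 to C9, and C9 to O8.

Getting from left to right takes one new bond and three broken ones, all in the same step. The benzene ring changes its point of attachment: C1-C9 breaks and C1-N5 forms, which moves the ring from carbon to nitrogen. In the heterocycle, N5-O6 breaks and C3-O8 breaks, and these two cuts split the ring into two fragments. Two further bonds change without any atom changing partners. C9-O8 rises to a double bond, giving the isocyanate its carbon-oxygen double bond. O6-C3 rises to a double bond, giving carbon dioxide its second one. Every labelled atom ends up in one of the two products.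

Counted from the minimum at the reactant end of the path, the energies are electronic, at B3LYP-D3(BJ)/def2-SVP in the gas phase; how far a bond has come is measured by the share made of its change in Wiberg bond order from end to end of the path. The step has a barrier of 40.1 kcal/mol and a reaction energy of -50.4 kcal/mol. The saddle point in numbers: C1-N5 2.13 Å (bond order 0.18), C1-C9 1.53 Å (bond order 0.85), N5-O6 1.92 Å (bond order 0.36) and C3-O8 2.10 Å (bond order 0.21). 45%: so far, on the mean, the four forming and breaking bonds have come at the saddle point; over 65 steps of the class, computed alike, the median is 45%, and the middle eight tenths run from 44% to 46%: this step lies at that median. Of these steps the half with a reaction energy of -46.0 kcal/mol or under has its saddle points at a median of 45%, the other half at 46%: in this class the two halves do not part clearly; this step is of the more downhill half. Its class beside two others computed alike, in the order of their median reaction energies; each gives that median and the median of how far the bonds have come at the saddle points: this step's own class, 65 steps: -46.0 kcal/mol, 45%; 45 steps of the kind a 1,3-dipolar cycloaddition of an azimine to an alkene: -26.9 kcal/mol, 39%; 34 steps of the kind a [2+2] cycloreversion of a beta-lactam to an alkene and an isocyanate: +13.8 kcal/mol, 66%.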